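I start with what is drawn. The first member is `[H]/[N:6]=[CH:3]/[C:5](=C)[C:7]#N`, and its step is `[H]/[N:6]=[CH:3]/[C:5](=C)[C:7]#N>>C=[C:5]=[CH:3][NH:6][C:7]#N`. A cyano group hangs on C5 through its carbon C7. C5 also carries a methylene end. C3 sits between C5 and the imine nitrogen N6. In the product the cyano group stands on nitrogen. That means N6-C7 forms and C5-C7 breaks. The reacting atoms C5, C3, N6 and C7 close a ring of four atoms at the transition state.

Now the second member, `[H]/[N:6]=[C:3](\O)[C:5](=C)[C:7]#N`. Everything is as it was except at C3, where a hydroxy group replaces the hydrogen. C3 itself takes no new bond and gives none up. It is the neighbour of both C5 and N6, the two atoms between which the cyano group travels. I note that and move on.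

What would one expect from the structures alone? The forecaster reasoned that the oxygen lone pair should feed into the imine double bond and stabilise the starting molecule. It pictured the three-atom fragment at the transition state as carrying positive charge on its two ends, so that a donor on the middle atom would help little there. The hydroxy group should then stabilise the reactant more than the transition state. The forecaster thought that a contact between the hydroxy hydrogen and the passing cyano nitrogen could soften this penalty but would not overturn it. The forecaster expected the hydrogen member to have the lower barrier, with a small margin between the two.

I need energies now, and a convention for them: the level is ωB97M-V/def2-TZVP//B3LYP-D3(BJ)/def2-SVP in the gas phase and the energies are given in electronic energy, unless something else is named; a barrier is counted from the minimum at the reactant end of the path. On the order of the two members, the blind forecast that the hydrogen member would have the lower barrier holds: the barrier in electronic energy above the minimum at the reactant end of the path at ωB97M-V/def2-TZVP//B3LYP-D3(BJ)/def2-SVP in the gas phase for the hydrogen member, 77.8 kcal/mol, is lower than that for the hydroxy member, 79.7 kcal/mol. Next I take the distance between them: the barrier in electronic energy above the minimum at the reactant end of the path at ωB97M-V/def2-TZVP//B3LYP-D3(BJ)/def2-SVP in the gas phase of the hydroxy member lies 1.9 kcal/mol above that of the hydrogen member. The blind forecast of 2.0 kcal/mol for the gap by which the hydrogen member would lie below the other, both barriers taken in electronic energy above the minimum at the reactant end of the path at ωB97M-V/def2-TZVP//B3LYP-D3(BJ)/def2-SVP in the gas phase, came out 0.1 kcal/mol too large, which counts as a hit.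

I turn to the transition states themselves. One definition is needed: by bond order is meant the Wiberg bond order in the IAO basis, at B3LYP-D3(BJ)/def2-SVP. I take the new bond to nitrogen and the old bond to carbon in the hydrogen case: N6-C7 is further along than C5-C7 at the transition state of the hydrogen member. I put the question again with the hydroxy group in place, and at the transition state of the hydroxy member, N6-C7 is further along than C5-C7. Setting the two saddle points side by side, I find that the two members are about the same in the N6-C7 distance, the C5-C7 distance, the share of its change in bond order that N6-C7 has made and the share of its change in bond order that C5-C7 has made, all at the transition state. As for the place on the path, the transition state is late in both members.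

What remains is where each step ends. For the two products, the reaction energy in electronic energy between the minima at the two ends of the path at ωB97M-V/def2-TZVP//B3LYP-D3(BJ)/def2-SVP in the gas phase for the hydrogen member, 24.0 kcal/mol, is lower than that for the hydroxy member, 35.6 kcal/mol.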